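The bonds to be made and broken, named by the labels in `CC(C)c1cc[c:7](-[c:2]2[n:9][o:6][c:5](=O)[o:1]2)cn1>>CC(C)c1cc[c:7]([N:9]=[C:2]=[O:1])cn1.O=[C:5]=[O:6]`, are C7-N9 on the one hand and C7-C2, N9-O6 and C5-O1 on the other.

As drawn, from left to right, this step is a loss of carbon dioxide from a dioxazolone to an isocyanate (the Lossen type).

The left side holds a single molecule, a pyridine that carries an isopropyl group and a dioxazolone. The dioxazolone is a five-membered ring of two carbons, two oxygens and one nitrogen, and one of its carbons bears a carbonyl oxygen outside the ring. That carbonyl carbon is C5, held in the ring by O6 and O1. The other ring carbon, C2, is attached to the pyridine at C7. C7 is a ring carbon of the pyridine, with the ring nitrogen meta to it and the isopropyl group para to it. The right side holds two molecules. In the isocyanate, the pyridine carbon C7 carries N9 in place of C2, and C2 stands between N9 and O1. C2-O1 rises to a double bond. The other molecule is carbon dioxide, built from C5, O6 and the carbonyl oxygen of the ring, and O6-C5 rises to a double bond. The atoms of the ring end up divided between the two products: N9, C2 and O1 in the isocyanate, C5 and O6 in carbon dioxide.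

A single level serves throughout, B3LYP-D3(BJ)/def2-SVP in the gas phase, for geometries and harmonic frequencies too; a reaction energy here is the product side's energy less the reactant side's, taken between the separate, relaxed molecules of the two sides; the class is one in which one molecule becomes two; free energies are for ideal gases at 298.15 K, each species at 1 atm. This step's reaction energy: -41.3 kcal/mol in electronic energy, -55.3 kcal/mol in free energy; the correction is -14.0 kcal/mol. One molecule ends as two, so vibration has turned into free motion: the entropy term alone comes to -12.5 kcal/mol; the remaining -1.5 kcal/mol of the correction comes from zero-point energy and thermal enthalpy. Leaving the class aside and counting all 8,144 computed steps in which one molecule becomes two, none larger than 24 non-hydrogen atoms, around a median of -15.1 kcal/mol, four in five of the corrections lie from -17.1 kcal/mol to -13.3 kcal/mol; so a step of no known class is estimated by its electronic reaction energy less 15.1 kcal/mol, with 2.0 kcal/mol as the margin. That margin comes from the steps counted, most of which lose a small molecule, and does not hold for every class: many steps that split a molecule take off about 18 kcal/mol. Counting this class alone, 256 steps give a median correction of -14.1 kcal/mol, four in five between -14.6 kcal/mol and -13.7 kcal/mol; the step told here stands inside that range. On a further step of the class the estimate of the reaction energy in free energy is its electronic reaction energy less 14.1 kcal/mol, give or take 0.5 kcal/mol, as far as that range reaches from the median; it is the correction's spread that the margin measures: how accurate the reaction energy is at this level is another matter. Worked on this step, the rule by the count of molecules gives -56.4 kcal/mol; computed: -55.3 kcal/mol; 1.1 kcal/mol apart, inside the count's margin of 2.0 kcal/mol. With the class known, -41.3 kcal/mol less 14.1 kcal/mol comes to -55.4 kcal/mol, which leaves 0.1 kcal/mol to the computed -55.3 kcal/mol, inside the class's margin of 0.5 kcal/mol; on this step the class's rule is the closer of the two.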